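`C[N:8]([C:9](C(F)F)=[O:4])[Si:5](C)(C)C`

Start with what sits where. On the left, N8 carries a methyl group, the trimethylsilyl group through Si5, and C9. C9 in turn carries the double bond to O4 and a difluoromethyl group. O4 has C9 as its only neighbour. On the right, Si5 sits on O4, N8 has its methyl group and a double bond to C9, and C9 has the difluoromethyl group and O4. The reaction as drawn: `C[N:8]([C:9](C(F)F)=[O:4])[Si:5](C)(C)C>>C/[N:8]=[C:9](\C(F)F)[O:4][Si:5](C)(C)C`.

As drawn, from left to right, this step is a 1,3-shift of a silyl group from nitrogen to oxygen.

Count the neighbours of silicon. It has four on each side: three methyl groups and one further atom, N8 on the left and O4 on the right. N8 and O4 are both bonded to C9, so the old partner and the new partner of silicon are separated by one carbon. There is one molecule on each side, no ring and no formal charge.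

Reading the two drawings against each other: Si5-O4 forms, Si5-N8 breaks, N8-C9 rises to a double bond and C9-O4 drops to a single bond. The methyl group on N8 and the difluoromethyl group on C9 stay in place in both drawings.

What is open? Where on the path does the transition state lie, and how high is it? Do the two bonds at silicon change together or one after the other? And how do the two ends of the path compare in energy?

Note to self: barriers are counted from the minimum at the reactant end of the path; unless something else is named they are given in electronic energy, in the gas phase, at B3LYP-D3(BJ)/def2-SVP. Also, by bond order is meant the Wiberg bond order in the IAO basis, by charge the IAO charge.

Now along the path, from the reactant end. Silicon and its two neighbours are the place to look. 25% into the stretch of the path in which the bonds change, the electronic energy at B3LYP-D3(BJ)/def2-SVP in the gas phase stands at 17.2 kcal/mol above the minimum at the reactant end of the path; Si5-O4 is 2.26 Å long (bond order 0.21), Si5-N8 is 1.95 Å long (0.59).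

Next, keep an eye on the energy: where along the stretch does it peak? The transition state comes at 44% of the stretch of the path in which the bonds change, and judged by how far the bond changes have come, the transition state is central. The height of that saddle point comes out as a 20.5 kcal/mol barrier in electronic energy above the minimum at the reactant end of the path at B3LYP-D3(BJ)/def2-SVP in the gas phase. Beside it stands an 18.6 kcal/mol barrier in electronic energy above the minimum at the reactant end of the path at ωB97M-V/def2-TZVP//B3LYP-D3(BJ)/def2-SVP in the gas phase.

And the two bonds at silicon, one after the other or together? Si5-O4 is half changed at 41% of the stretch of the path in which the bonds change, and Si5-N8 is half changed at 49% of that stretch. As for the shape of the energy profile, the path runs in one stage.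

Back to the silicon and its two neighbours, now at the far edge of the stretch in which the bonds change. 100% into the stretch of the path in which the bonds change, the electronic energy at B3LYP-D3(BJ)/def2-SVP in the gas phase stands at 8.4 kcal/mol above the minimum at the reactant end of the path; Si5-O4 is 1.76 Å long (bond order 0.66), Si5-N8 is 2.67 Å long (0.07).

At 100% of that stretch the path is not yet at its end: the energy there lies 4.0 kcal/mol above the minimum at the product end of the path. The calculation gives a reaction energy of 4.4 kcal/mol in electronic energy between the minima at the two ends of the path at B3LYP-D3(BJ)/def2-SVP in the gas phase.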